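Start with the groups, straight off the drawing: `C/[N+:6]([CH2-:1])=[CH:9]/C.CC(=O)O[CH:7]=[CH2:4]>>CC(=O)O[C@H:7]1[C@H:9](C)[N:6](C)[CH2:1][CH2:4]1`. The left partner is an azomethine ylide, three atoms in a row: C1, N6, C9. N6 carries a methyl group and the formal positive charge. C1 is a methylene end with the formal negative charge, joined to N6 by a single bond. C9 is double-bonded to N6 and carries one hydrogen and a methyl group. So the two ends of the row differ: a bare methylene on one side, a methyl-bearing carbon on the other. The right partner is vinyl acetate. Its two alkene carbons differ too: C7 carries the acetoxy oxygen and one hydrogen, C4 is a terminal methylene with nothing else on it.

Now map the labels onto the product. C9 ends up bonded to C7, and C1 ends up bonded to C4. So the methyl-bearing carbon meets the acetoxy-bearing carbon, and the two methylene ends meet each other. Two bonds form, C9-C7 and C1-C4. C9-N6 drops to a single bond, and C7-C4 drops to a single bond. The product has a five-membered ring of N6, C1, C4, C7 and C9, a pyrrolidine, and N6 is now a neutral amine nitrogen that still holds its methyl group. C7 and C9 are neighbouring ring carbons, each drawn with a defined configuration, one with the acetoxy group and one with the methyl group. At the transition state the reacting atoms form a ring of five atoms, and the shape is endo.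

Each number in a solvent rests on single points at the gas-phase geometries, in electronic energy at B3LYP-D3(BJ)/def2-SVP, and is set against the gas phase; the barrier is counted from the complex of the two partners; up to 0.5 kcal/mol counts as about the same. The calculation gives a barrier of 3.5 kcal/mol in the gas phase. The conductor-like model raises the barrier by 0.2 kcal/mol in acetonitrile and raises it by 0.1 kcal/mol in toluene: both count as about the same as in the gas phase. SMD raises the barrier by 0.5 kcal/mol in acetonitrile and raises it by 0.2 kcal/mol in toluene: both count as about the same as in the gas phase. The conductor-like model and SMD lie within 0.5 kcal/mol of each other in the barrier, for each solvent. The acetoxy group on C7 and the methyl group on C9 stand on the two carbons of the new C9-C7 bond. The charges are IAO charges. The labelled atoms are C1, N6 and C9 of the ylide and C4 and C7 of the vinyl group, where C9-C7 and C1-C4 form and C9-N6 and C7-C4 each drop to a single bond. Signs aside, the labelled atoms bear 0.22 e less charge at the transition state than at the reactant end of the path. Take 100 steps computed alike whose labelled atoms bear over 0.10 e less charge, signs aside, at the transition state: acetonitrile in the conductor-like model lowers the barrier in 31 of them, leaves it about the same in 36 and raises it in 33; this step is among the 36 with about the same barrier; in SMD acetonitrile leaves this step's barrier about the same.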